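Start at the reactant end of the path, with the molecule on the left of this reaction: `C[C:8]1=[CH:1]CCC[C@H:3]1[N:5]=[N+:2]=[N-:7]>>C[C:8]1=[CH:3]CCC[C@@H:1]1[N:7]=[N+:2]=[N-:5]`. You are looking at a six-membered carbon ring. C8 carries a methyl group and is joined to C1 by a double bond. The other ring neighbour of C8 is C3, which carries the azide chain, and that chain runs N5, N2, N7. Three methylene groups complete the ring and link C1 to C3.

As drawn, from left to right, this step is a [3,3]-sigmatropic shift of an allylic azide (Winstein rearrangement). The two sides of this step are mirror images of one molecule, which a drawing without stereo marks does not show: the step is degenerate.

Now compare the two sides of the drawing, atom by atom. On the right the chain is joined to the ring through N7, and the ring atom that carries it is C1. So N7-C1 forms and N5-C3 breaks. The ring double bond has moved as well: C8-C1 drops to a single bond, and C3-C8 rises to a double bond. In the chain, the positive charge stays on N2, and the negative charge passes from N7 to N5. What stays open at this stage is the height of the path, the place of its transition state, and the order in which the two bonds change.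

You need two conventions from here on. The level is B3LYP-D3(BJ)/def2-SVP in the gas phase and the energies are given in electronic energy, unless something else is named; a barrier is counted from the minimum at the reactant end of the path. By bond order is meant the Wiberg bond order in the IAO basis, by charge the IAO charge.

Follow the path now, and keep your eye on two pairs of atoms, N7 with C1 and N5 with C3. In the calculation, at 2% of the stretch of the path in which the bonds change the electronic energy at B3LYP-D3(BJ)/def2-SVP in the gas phase is 9.3 kcal/mol above the minimum at the reactant end of the path, with N7-C1 at 2.72 Å (bond order 0.03), N5-C3 at 1.56 Å (0.84).

Where does the transition state lie? The transition state lies at 50% of the stretch of the path in which the bonds change. How high does it stand? The climb comes out as a barrier of 24.3 kcal/mol in electronic energy above the minimum at the reactant end of the path at B3LYP-D3(BJ)/def2-SVP in the gas phase. Beside it stands a barrier of 26.9 kcal/mol in electronic energy above the minimum at the reactant end of the path at ωB97M-V/def2-TZVP//B3LYP-D3(BJ)/def2-SVP in the gas phase.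

Which of the two bonds has come further at that point? At the transition state, N7-C1 is less advanced than N5-C3. How far along is that point by bond order? The two forming and breaking bonds have made 49% of their change in bond order at the transition state, on average: by that measure (under 40% early, over 60% late) it is central; where it lies on the way, in per cent of the stretch, is another measure.

Do N5-C3 and N7-C1 change together, or one after the other? Along the path N7-C1 lags behind N5-C3. Along the path the bonds change in one stage.

Now go on past the transition state and look at the same two pairs, N7 with C1 and N5 with C3. On the computed path, at 97% of the stretch of the path in which the bonds change the electronic energy at B3LYP-D3(BJ)/def2-SVP in the gas phase is 9.2 kcal/mol above the minimum at the reactant end of the path, with N7-C1 at 1.57 Å (bond order 0.84), N5-C3 at 2.69 Å (0.04). At 97% of that stretch the path is not yet at its end: the energy there lies 9.2 kcal/mol above the minimum at the product end of the path. Over the whole step, the calculation gives a reaction energy in electronic energy between the minima at the two ends of the path at B3LYP-D3(BJ)/def2-SVP in the gas phase that comes to 0.0 kcal/mol.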